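Exam question: for the step `CC(=O)/[CH:5]=[N+:4](/C)[O-:2].CN(C)[C:1]#[N:8]>>CC(=O)[C@H:5]1[N:4](C)[O:2][C:1](N(C)C)=[N:8]1`, how high is the barrier at each level of theory named in the answer, and how far does each value lie from the one at the level where the structures were optimised?

The ring of atoms in which the bonds change has five members at the saddle point: C5, N4, O2, C1 and N8. Reading the drawing, C5 carries the carbonyl group and is joined by a double bond to N4, which bears the positive formal charge, while O2 on N4 bears the negative one. In the partner, C1 carries the dimethylamino group and is joined to N8 by a triple bond. Two bonds form, C5-N8 and O2-C1. C5-N4 drops to a single bond and N8-C1 drops to a double bond. The step drawn here, read from left to right, is a 1,3-dipolar cycloaddition of a nitrone to a cyano group. The saddle point is s-trans: the oxygen of the non-reacting carbonyl group lies on the side of its bond to C5 away from the double bond C5-N4.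

The saddle point and the minima on both sides were optimised at B3LYP-D3(BJ)/def2-SVP, and every other level is a single point on those structures. What does each level give for the climb to this saddle point? For the numbers, energies are given in electronic energy at B3LYP-D3(BJ)/def2-SVP in the gas phase and a barrier is counted from the separated molecules, unless something else is named. The starting value is a barrier of 8.7 kcal/mol in electronic energy above the separated molecules at B3LYP-D3(BJ)/def2-SVP in the gas phase. With the basis set changed, the calculation gives a barrier of 13.6 kcal/mol in electronic energy above the separated molecules at B3LYP-D3(BJ)/def2-TZVP//B3LYP-D3(BJ)/def2-SVP in the gas phase. Moving to the next functional, with the basis set of the optimisation, brings a barrier of 7.4 kcal/mol in electronic energy above the separated molecules at PBE0-D3(BJ)/def2-SVP//B3LYP-D3(BJ)/def2-SVP in the gas phase. That same functional with the other basis set has a barrier of 11.4 kcal/mol in electronic energy above the separated molecules at PBE0-D3(BJ)/def2-TZVP//B3LYP-D3(BJ)/def2-SVP in the gas phase. The remaining functional, with a basis set of its own, comes out at a barrier of 14.0 kcal/mol in electronic energy above the separated molecules at ωB97X-D/6-311+G(d,p)//B3LYP-D3(BJ)/def2-SVP in the gas phase.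

Now the reaction energies, in the same order of levels. The starting value is a reaction energy of -32.0 kcal/mol in electronic energy between the separate, relaxed molecules of the two sides at B3LYP-D3(BJ)/def2-SVP in the gas phase. The next single point has a reaction energy of -24.8 kcal/mol in electronic energy between the separate, relaxed molecules of the two sides at B3LYP-D3(BJ)/def2-TZVP//B3LYP-D3(BJ)/def2-SVP in the gas phase. Then comes a reaction energy of -39.9 kcal/mol in electronic energy between the separate, relaxed molecules of the two sides at PBE0-D3(BJ)/def2-SVP//B3LYP-D3(BJ)/def2-SVP in the gas phase. The calculation continues with a reaction energy of -34.6 kcal/mol in electronic energy between the separate, relaxed molecules of the two sides at PBE0-D3(BJ)/def2-TZVP//B3LYP-D3(BJ)/def2-SVP in the gas phase. The series closes with a reaction energy of -32.6 kcal/mol in electronic energy between the separate, relaxed molecules of the two sides at ωB97X-D/6-311+G(d,p)//B3LYP-D3(BJ)/def2-SVP in the gas phase.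

How far does each barrier lie from the one at the level of the optimisation? For the changed basis set, set against B3LYP-D3(BJ)/def2-SVP, B3LYP-D3(BJ)/def2-TZVP//B3LYP-D3(BJ)/def2-SVP raises the barrier, counted from the separated molecules, by 4.9 kcal/mol; both barriers are in electronic energy in the gas phase. For the next functional, set against B3LYP-D3(BJ)/def2-SVP, PBE0-D3(BJ)/def2-SVP//B3LYP-D3(BJ)/def2-SVP lowers the barrier, counted from the separated molecules, by 1.3 kcal/mol; both barriers are in electronic energy in the gas phase. With the other basis set on that functional, set against B3LYP-D3(BJ)/def2-SVP, PBE0-D3(BJ)/def2-TZVP//B3LYP-D3(BJ)/def2-SVP raises the barrier, counted from the separated molecules, by 2.7 kcal/mol; both barriers are in electronic energy in the gas phase. For the remaining functional, set against B3LYP-D3(BJ)/def2-SVP, ωB97X-D/6-311+G(d,p)//B3LYP-D3(BJ)/def2-SVP raises the barrier, counted from the separated molecules, by 5.3 kcal/mol; both barriers are in electronic energy in the gas phase.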